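On the left, `C/[CH:7]=[CH:5]\CC#N` is an alkene: C7 carries a methyl group, and C5 carries a methylene group that bears the cyano group. Its partner `C1CC1[C:2](=[O:1])[O:9][OH:3]` is a peracid, with a cyclopropyl ring on C2, O1 doubly bonded to C2, and a chain that runs from C2 through O9 to O3, which holds H3. The step as drawn is `C/[CH:7]=[CH:5]\CC#N.C1CC1[C:2](=[O:1])[O:9][OH:3]>>C[C@H:7]1[C@@H:5](CC#N)[O:3]1.C1CC1[C:2]([OH:1])=[O:9]`. The step drawn here, read from left to right, is an epoxidation of an alkene by a peracid (the Prilezhaev reaction).

Which bonds must change? C7-O3, C5-O3 and H3-O1 form, while O3-H3 and O3-O9 break. C5-C7 and C2-O1 drop to single bonds and O9-C2 rises to a double bond. On the right, C7, C5 and O3 stand joined in one ring, and the former H3 sits on O1 of the acid.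

What would one expect from these structures? The forecaster reasoned that the cyano group would make the alkene a little less nucleophilic and the barrier somewhat greater. The forecaster reasoned that C7-O3 would change before H3-O1, with the proton moving only as O3-O9 finally cleaved. The forecaster judged that the transition state would be early, with O3-O9 only partly stretched and the carbon-oxygen bonds long. The forecaster concluded that the path would run in two stages because the proton transfer and the cleavage of O3-O9 would finish only past the saddle.

Two conventions come next. Energies are given in electronic energy at B3LYP-D3(BJ)/def2-SVP in the gas phase and a barrier is counted from the complex of the two partners, unless something else is named. Bond orders are Wiberg bond orders in the IAO basis. Now take O3, H3 and their partners: at 26% of the stretch of the path in which the bonds change, the electronic energy at B3LYP-D3(BJ)/def2-SVP in the gas phase is 16.2 kcal/mol above the complex of the two partners, with C7-O3 at 2.27 Å (bond order 0.15), C5-O3 at 2.16 Å (0.18), H3-O1 at 1.63 Å (0.14), O3-H3 at 1.00 Å (0.71), O3-O9 at 1.69 Å (0.71).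

Where does the transition state lie? The transition state comes at 43% of the stretch of the path in which the bonds change. The blind forecast that the transition state would be early holds: judged by how far the bond changes have come at the transition state, 29% on average (under 40% early, over 60% late), the transition state is early; the per cent of the stretch says where it lies on the way, which is another measure.

How high is that saddle? The calculation gives a 28.0 kcal/mol barrier at ωB97M-V/def2-TZVP//B3LYP-D3(BJ)/def2-SVP in the gas phase, in electronic energy, above the complex of the two partners. Beside it stands an 18.6 kcal/mol barrier at B3LYP-D3(BJ)/def2-SVP in the gas phase, in electronic energy, above the complex of the two partners. The blind forecast of 16.0 kcal/mol for the barrier in electronic energy above the complex of the two partners at B3LYP-D3(BJ)/def2-SVP in the gas phase turned out 2.6 kcal/mol too low.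

Do the bonds change together or one after the other? Along the path O3-O9 changes before O3-H3. In figures, O3-O9 reaches half of its change at 44% of the stretch of the path in which the bonds change, and O3-H3 reaches half of its change at 79% of that stretch. As for H3, along the path H3-O1 and O3-H3 change together. The blind forecast that C7-O3 would change before H3-O1 along the path stays open: the calculation does not settle it. And the shape of the path: the forecast that the path would run in two stages does not hold: along the path the bonds change in one stage.

The last point to inspect concerns H3, now between O3 and O1, and the ring around O3: at 98% of the stretch of the path in which the bonds change, the electronic energy at B3LYP-D3(BJ)/def2-SVP in the gas phase is 26.8 kcal/mol below the complex of the two partners, with C7-O3 at 1.68 Å (bond order 0.80), C5-O3 at 1.51 Å (0.89), H3-O1 at 1.00 Å (0.70), O3-H3 at 1.59 Å (0.16), O3-O9 at 2.29 Å (0.03). The path goes on beyond the point at 98% of that stretch: the energy there is still 29.6 kcal/mol above the minimum at the product end of the path. For the whole step, the calculation finds a -56.4 kcal/mol reaction energy at B3LYP-D3(BJ)/def2-SVP in the gas phase, in electronic energy, between the minima at the two ends of the path.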